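Both reactions start from the same azide, `CS(=O)(=O)N=[N+]=[N-]`, and in both it adds across the carbon-carbon double bond of a terminal alkene. Drawn for the acetamido member, the reaction is `CS(=O)(=O)[N:6]=[N+:2]=[N-:1].CC(=O)N[CH:5]=[CH2:7]>>CC(=O)N[C@H:5]1[N:1]=[N:2][N:6](S(C)(=O)=O)[CH2:7]1`. Follow the labels. N6, the nitrogen that carries the sulfonyl group, forms a new bond to C7, the methylene end of the alkene. N1, the terminal nitrogen of the azide, forms a new bond to C5. C7-C5 drops to a single bond, and so does N2-N6. N2 stays between N1 and N6, and the product holds a five-membered ring.

What differs is one group on C5. The acetamido member starts from `[CH2:7]=[CH:5]NC(C)=O`, where C5 carries the nitrogen of the acetamido group; the methyl member starts from `[CH2:7]=[CH:5]C`, where C5 carries a methyl group. C7 is a methylene end in both. The varied group sits on an atom that gains a bond, and N1-C5 is the new bond at that atom.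

Three questions stand open. How high is the barrier in each member? How do the two new bonds stand at the transition state, N1-C5 at the carbon that carries the group and N6-C7 at the methylene end? And where does the step end?

The barrier comes next, and here the level is ωB97M-V/def2-TZVP//B3LYP-D3(BJ)/def2-SVP in the gas phase, energies are told in electronic energy and a barrier is measured from the separated molecules, save where something else is named. In the calculation, from the methyl member to the acetamido member the barrier in electronic energy above the separated molecules at ωB97M-V/def2-TZVP//B3LYP-D3(BJ)/def2-SVP in the gas phase goes up by 1.9 kcal/mol, from 19.4 kcal/mol to 21.3 kcal/mol.

Now the transition states, taken bond by bond. A scale for progress is needed here: bond orders are Wiberg bond orders in the IAO basis, at B3LYP-D3(BJ)/def2-SVP. The varied group stands on C5, and the next bond to ask about is N1-C5, with N6-C7 beside it. How do these two stand in the acetamido member? N6-C7 and N1-C5 are about equally far along at the transition state of the acetamido member.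

How does the methyl member stand beside it, in progress and in evenness? The two members are about the same in the mean share of their change in bond order that the two forming bonds have made, the share of its change in bond order that N6-C7 has made, the share of its change in bond order that N1-C5 has made and the synchronicity, all at the transition state.

And where on the path does the saddle point lie? The transition state is early in both members.

That leaves the end of the step. In each member the ring is closed: the acetamido member arrives at `CC(=O)N[C@@H]1CN(S(C)(=O)=O)N=N1`, the methyl member at `C[C@@H]1CN(S(C)(=O)=O)N=N1`. For these two products, the reaction energy in electronic energy between the separate, relaxed molecules of the two sides at ωB97M-V/def2-TZVP//B3LYP-D3(BJ)/def2-SVP in the gas phase for the acetamido member, -29.1 kcal/mol, is higher than that for the methyl member, -31.4 kcal/mol.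

How far does the difference in barrier hang on the level? The barrier in electronic energy above the separated molecules at B3LYP-D3(BJ)/def2-SVP in the gas phase for the methyl member, 12.7 kcal/mol, and that for the acetamido member, 13.0 kcal/mol, are about the same.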